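`c1ccc([C:6]#[N+:4][S-:8])cc1.c1coc(C[C:2]#[CH:5])n1>>c1ccc(-[c:6]2[n:4][s:8][c:2](Cc3ncco3)[cH:5]2)cc1`

`c1ccc([C:6]#[N+:4][S-:8])cc1.CC(=O)OCC[C:2]#[CH:5]>>CC(=O)OCC[c:2]1[s:8][n:4][c:6](-c2ccccc2)[cH:5]1`

Each of the two reactions drawn here, read from left to right, is a 1,3-dipolar cycloaddition of a nitrile sulfide to an alkyne.

The single change between the two structures is one group at the end of the alkyne's side chain: an oxazol-2-yl ring in the oxazol-2-yl member, an acetoxymethyl group in the acetoxymethyl member. The rest of the two drawings is the same. The partner on the left is a nitrile sulfide, a straight run of C6, N4 and S8 with a phenyl ring on C6, a formal plus charge on N4 and a formal minus charge on S8. The other partner is a terminal alkyne: C5 carries its hydrogen, and C2 carries a methylene. That methylene holds the changed group, which is joined to the ring carbon between oxygen and nitrogen in the oxazole, and is a second methylene bearing the acetate oxygen in the ester. The changed group sits on none of the reacting atoms: the methylene stands between it and C2.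

Two new bonds form in each reaction, C6-C5 and S8-C2. No bond breaks as drawn: C6-N4 and C5-C2 remain as bonds of the new ring. Each product is an isothiazole, a five-membered aromatic ring running S8, N4, C6, C5, C2, with the phenyl ring on C6, hydrogen on C5 and the side chain on C2.

The geometries come from B3LYP-D3(BJ)/def2-SVP for both kinds of energy, the harmonic frequencies from the same level; the level B3LYP-D3(BJ)/def2-SVP and the gas phase apply to every barrier here; two barriers that lie 1.0 kcal/mol or less apart count as too close to call; both members' barriers are counted from the separated molecules; the free energies are for 298.15 K, each molecule taken as an ideal gas at 1 atm; at the saddle point the two molecules move as one: of two molecules' translation and rotation only one molecule's is left, and the free energy counts that loss where the electronic energy does not.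

The oxazol-2-yl member comes to a barrier of 6.7 kcal/mol in electronic energy, the acetoxymethyl member to one of 5.4 kcal/mol: the two lie 1.3 kcal/mol apart, and the acetoxymethyl member has the lower barrier.

In free energy one finds a barrier of 18.9 kcal/mol for the oxazol-2-yl member and of 19.2 kcal/mol for the acetoxymethyl member: 0.3 kcal/mol apart, and so too close to call.

The change from electronic energy to free energy moves the oxazol-2-yl member's barrier by +12.2 kcal/mol and the acetoxymethyl member's by +13.8 kcal/mol; the gap between the two, counted as the acetoxymethyl member's barrier less the oxazol-2-yl member's, changes from -1.3 kcal/mol to +0.3 kcal/mol, by 1.6 kcal/mol.

Over 343 counted pairs, made of 273 reactions of this class, the median size of a barrier's move is 11.8 kcal/mol, that of a gap's move 0.4 kcal/mol; 1.0 kcal/mol or less is the move of eight gaps in ten; 116 of the pairs have a gap that is called in electronic energy: in free energy the order is kept in 84 of these, turned round in none and too close to call in 32; this pair is one of those counted.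

If a further pair of this class is in question, take the gap in electronic energy as the estimate of the gap in free energy, usually to within 1.0 kcal/mol; a barrier by itself moves by 11.8 kcal/mol in the median, at least twice as far as a gap (0.4 kcal/mol); the 1.0 kcal/mol comes from the spread of the gaps' moves and says nothing of the error of the harmonic treatment.

This pair's own move of the gap, 1.6 kcal/mol, lies beyond the 1.0 kcal/mol that covers eight cases of ten; the order of the two is called in electronic energy and too close to call in free energy.

How often such an estimate holds was counted on some computed cases of the class; for further cases it may hold less often.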